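Each reacting atom of `COC(=O)[N-:2][N+:1](C)=[CH2:3].O=C[CH:7]=[CH2:5]>>COC(=O)[N:2]1[N:1](C)[CH2:3][CH2:5][C@@H:7]1C=O` has its groups in plain view: N2 carries a methoxycarbonyl group, N1 a methyl group, C3 and C5 are methylene ends, and C7 carries one hydrogen and a formyl group. The step drawn here, read from left to right, is a 1,3-dipolar cycloaddition of an azomethine imine to an alkene.

What are the molecules on the two sides? On the left stands `[CH2:3]=[N+:1](C)[N-:2]C(=O)OC`, with a formal negative charge on N2, a formal positive charge on N1 and a double bond from N1 to C3. Beside it stands `[CH2:5]=[CH:7]C=O`, an aldehyde whose formyl carbon is joined to C7, one end of the double bond C5-C7. On the right stands `COC(=O)N1[C@@H](C=O)CCN1C`, a single molecule with no formal charges. Its ring has five members, two nitrogens and three carbons.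

Which bonds are new, and which are gone? Two bonds are new on the product side: C3-C5 forms, and N2-C7 forms. The double bond C3-N1 drops to a single bond, and the double bond C5-C7 drops to a single bond.

How is the product put together? Round the ring the atoms run N2, N1, C3, C5, C7. C7, the one stereocentre drawn, has N2, C5, the formyl carbon and one hydrogen as its four neighbours.

Each reaction energy is taken between the separate, relaxed molecules of the two sides; both levels are run on one set of geometries, from B3LYP-D3(BJ)/def2-SVP; all energies are electronic energies in the gas phase.

At B3LYP-D3(BJ)/def2-SVP this step's reaction energy is -49.2 kcal/mol; at ωB97M-V/def2-TZVP it is -51.2 kcal/mol, a shift of -2.0 kcal/mol.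

For this class (238 counted steps), shifts run from -2.9 kcal/mol to -0.7 kcal/mol in eight cases of ten, with a median of -1.9 kcal/mol; this step, one of those counted, lies inside that span.

On a further step of the class, the class's rule gives its reaction energy at ωB97M-V/def2-TZVP as the one at B3LYP-D3(BJ)/def2-SVP less 1.9 kcal/mol; the margin is 1.2 kcal/mol, as far as that span reaches from the median; the margin is on the shift between the two levels alone, not on how accurate either level is.

Worked on this step, -49.2 kcal/mol less 1.9 kcal/mol makes -51.1 kcal/mol; at ωB97M-V/def2-TZVP the calculation gives -51.2 kcal/mol; 0.1 kcal/mol apart, inside the margin.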